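Bonds to make and break in `COC(=O)CC[C:1](C)=[O+:5][BH-:3](C)C>>COC(=O)CC[C@@H:1](C)[O:5][B:3](C)C`: H3-C1 forms, B3-H3 breaks. Reading the drawing: C1 carries a methyl group and a two-carbon chain ending in the ester group, O5 bears the formal plus charge, B3 bears the formal minus charge, and B3 holds two methyl groups beside H3. On the product side both formal charges are gone, C1 is a stereocentre carrying the former H3, and C1-O5 drops to a single bond. As drawn, from left to right, this step is a hydride shift from boron to carbon in the Lewis adduct of a borane and a carbonyl compound.

Note for later: one saddle point can carry several numbers called the barrier, all correct. So how high does it come out here, how far does the number move with the kind of energy, and how far does it move with the level of theory on the same geometries?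

Convention for everything below: energies are given in electronic energy at ωB97M-V/def2-TZVP//B3LYP-D3(BJ)/def2-SVP in the gas phase, unless something else is named, and a barrier is counted from the reactant at its lowest located minimum. The bare electronic energy comes first, and the calculation has a barrier in electronic energy above the reactant at its lowest located minimum at ωB97M-V/def2-TZVP//B3LYP-D3(BJ)/def2-SVP in the gas phase that comes to 13.7 kcal/mol for this step.

Zero-point energy is the vibrational energy a molecule keeps even in its lowest quantum state. With that term included, the step shows a barrier in electronic energy with zero-point energy above the reactant at its lowest located minimum at ωB97M-V/def2-TZVP//B3LYP-D3(BJ)/def2-SVP in the gas phase that comes to 13.3 kcal/mol. As a shift, going from electronic energy to electronic energy with zero-point energy at B3LYP-D3(BJ)/def2-SVP in the gas phase moves the barrier, counted from the reactant at its lowest located minimum, by 0.4 kcal/mol, which counts as about the same.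

Enthalpy is the next kind of energy, and for it the step has a barrier in enthalpy above the reactant at its lowest located minimum at ωB97M-V/def2-TZVP//B3LYP-D3(BJ)/def2-SVP in the gas phase that comes to 12.9 kcal/mol. Counted as a shift, going from electronic energy to enthalpy at B3LYP-D3(BJ)/def2-SVP in the gas phase moves the barrier, counted from the reactant at its lowest located minimum, by 0.8 kcal/mol, which counts as about the same.

Free energy follows, where the harmonic treatment leaves a barrier in free energy (harmonic, 1 atm) above the reactant at its lowest located minimum at ωB97M-V/def2-TZVP//B3LYP-D3(BJ)/def2-SVP in the gas phase that comes to 14.5 kcal/mol. Written as a shift, going from electronic energy to free energy (harmonic, 1 atm) at B3LYP-D3(BJ)/def2-SVP in the gas phase moves the barrier, counted from the reactant at its lowest located minimum, by 0.8 kcal/mol, which counts as about the same. The low modes can also be handled after Grimme, and that version has a barrier in free energy (low modes after Grimme, 1 atm) above the reactant at its lowest located minimum at ωB97M-V/def2-TZVP//B3LYP-D3(BJ)/def2-SVP in the gas phase that comes to 13.9 kcal/mol. For this version, going from electronic energy to free energy (low modes after Grimme, 1 atm) at B3LYP-D3(BJ)/def2-SVP in the gas phase moves the barrier, counted from the reactant at its lowest located minimum, by 0.2 kcal/mol, which counts as about the same.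

The standard state is the remaining switch. With the harmonic treatment the step then shows a barrier in free energy (harmonic, 1 M) above the reactant at its lowest located minimum at ωB97M-V/def2-TZVP//B3LYP-D3(BJ)/def2-SVP in the gas phase that comes to 14.5 kcal/mol. With the low modes after Grimme it shows a barrier in free energy (low modes after Grimme, 1 M) above the reactant at its lowest located minimum at ωB97M-V/def2-TZVP//B3LYP-D3(BJ)/def2-SVP in the gas phase that comes to 13.9 kcal/mol.

Now the other axis: the geometries stay put and only the level of the energy moves. On the geometries optimised at B3LYP-D3(BJ)/def2-SVP, the saddle point's and those of the minima on both sides, the barrier in electronic energy above the reactant at its lowest located minimum in the gas phase comes to 14.9 kcal/mol at B3LYP-D3(BJ)/def2-SVP, 14.8 kcal/mol at B3LYP-D3(BJ)/6-31G(d), 13.9 kcal/mol at PBE0-D3(BJ)/def2-SVP, 12.9 kcal/mol at PBE0-D3(BJ)/def2-TZVP and 13.7 kcal/mol at ωB97M-V/def2-TZVP. Taken one at a time against the geometry's own level, going from B3LYP-D3(BJ)/def2-SVP to B3LYP-D3(BJ)/6-31G(d)//B3LYP-D3(BJ)/def2-SVP, in electronic energy in the gas phase, moves the barrier, counted from the reactant at its lowest located minimum, by 0.1 kcal/mol, which counts as about the same. Next, going from B3LYP-D3(BJ)/def2-SVP to PBE0-D3(BJ)/def2-SVP//B3LYP-D3(BJ)/def2-SVP, in electronic energy in the gas phase, moves the barrier, counted from the reactant at its lowest located minimum, by 1.0 kcal/mol, which counts as about the same. Then going from B3LYP-D3(BJ)/def2-SVP to PBE0-D3(BJ)/def2-TZVP//B3LYP-D3(BJ)/def2-SVP, in electronic energy in the gas phase, lowers the barrier, counted from the reactant at its lowest located minimum, by 2.0 kcal/mol.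

Where does the step lead? The step has a reaction energy of -43.1 kcal/mol in electronic energy between the minima at the two ends of the path at B3LYP-D3(BJ)/def2-SVP in the gas phase. The path closes with a reaction energy of -45.1 kcal/mol in electronic energy between the minima at the two ends of the path at ωB97M-V/def2-TZVP//B3LYP-D3(BJ)/def2-SVP in the gas phase.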